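The cyano member: `CC[C:6](CC#N)([CH2:1]C)[S@:9](C)=[O:5]>>CC/[C:6](CC#N)=[CH:1]\C.C[S:9][OH:5]`

The formyl member: `CC[C:6](CC=O)([CH2:1]C)[S@@:9](C)=[O:5]>>CC/[C:6](CC=O)=[CH:1]\C.C[S:9][OH:5]`

Each of the two reactions drawn here, read from left to right, is a sulfoxide syn elimination.

Same in both: a quaternary carbon, C6, carrying the sulfoxide sulfur S9, two ethyl groups and one methylene arm. S9 holds a methyl group and the oxygen O5, drawn with a double bond. One of the ethyl groups is the reacting one: its inner carbon is C1, H1 is one of the two hydrogens on C1, and its methyl group takes no part. The bond changes are shared too. H1-C1 breaks, H1-O5 forms, C6-S9 breaks, C1-C6 rises to a double bond, and S9-O5 drops to a single bond.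

The one change sits at the outer end of the methylene arm: the cyano member has a cyano group there, the formyl member a formyl group. The methylene carbon is the neighbour of C6, and the changed group is attached to that methylene carbon. It is not on a reacting atom, but on the neighbour of one.

Products: each member gives an alkene with its double bond at C1-C6. C1 bears a methyl group and one hydrogen; C6 bears the other ethyl group and the methylene arm with its cyano or formyl group. The second product is the same for both, methanesulfenic acid: S9 holds the methyl group and O5, and O5 holds the former H1.

The two barriers have the same kind of zero: the reactant at its lowest located minimum; one set of geometries, from B3LYP-D3(BJ)/def2-SVP, serves both levels; no lower barrier is named where the two lie within 1.0 kcal/mol; the kind of energy and the medium stay the same throughout: electronic energy, in the gas phase.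

The cyano member's barrier stands at 19.9 kcal/mol and the formyl member's at 19.3 kcal/mol at B3LYP/def2-SVP, a gap of 0.6 kcal/mol: too close to call.

At B3LYP-D3(BJ)/def2-SVP one finds a barrier of 22.0 kcal/mol for the cyano member and of 20.9 kcal/mol for the formyl member: the formyl member has the lower barrier, by 1.1 kcal/mol.

Going from B3LYP/def2-SVP to B3LYP-D3(BJ)/def2-SVP, the barrier of the cyano member moves by +2.1 kcal/mol, that of the formyl member by +1.6 kcal/mol; with its sign, as the formyl member's barrier less the cyano member's, the gap reads -0.6 kcal/mol and then -1.1 kcal/mol: a move of 0.5 kcal/mol.

Taking the counted pairs of the class together, 71 pairs of 85 reactions, by size, the median move is 1.0 kcal/mol for a barrier and 0.5 kcal/mol for a gap, and eight gaps of ten move by 1.0 kcal/mol or less; of the 40 pairs with a called gap at B3LYP/def2-SVP the order is the same at B3LYP-D3(BJ)/def2-SVP for 33, the other way round for none and too close to call for 7; the class's count takes in this pair too.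

Where a further pair of the class comes in, the gap at B3LYP/def2-SVP stands for the gap at B3LYP-D3(BJ)/def2-SVP, give or take 1.0 kcal/mol in eight cases of ten; a barrier by itself moves by 1.0 kcal/mol in the median, at least twice as far as a gap (0.5 kcal/mol); how true either level is lies outside these numbers.

This pair's own move of the gap, 0.5 kcal/mol, lies within the 1.0 kcal/mol that covers eight cases of ten; too close to call at B3LYP/def2-SVP, the pair's order is called at B3LYP-D3(BJ)/def2-SVP: the formyl member has the lower barrier.

How often such an estimate holds was counted on some computed cases of the class; for further cases it may hold less often.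

On the same geometries the more reliable ωB97M-V/def2-TZVP gives barriers of 34.1 kcal/mol for the cyano member and 33.1 kcal/mol for the formyl member.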